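The forecaster thought of the ring before anything else. I put the drawing in front of me: `COC(=O)Oc1c[cH:3][cH:5][cH:7][c:4]1[O:9][CH2:6][CH:10]=[CH2:8]>>COC(=O)OC1=C[CH:3]=[CH:5][C@@H:7]([CH2:8][CH:10]=[CH2:6])[C:4]1=[O:9]`.

The step drawn here, read from left to right, is a Claisen-type [3,3]-sigmatropic rearrangement of an allyl vinyl or allyl aryl ether, sulfide or amine.

I fix the atoms. C4 carries O9. O9 carries the allyl chain, which runs C6, C10, C8. The ring carbon on one side of C4 carries the carbonate group. The ring carbon on the other side is C7, and it bears a hydrogen. Two bonds are at stake: C7-C8 forms and O9-C6 breaks. C4-O9 rises to a double bond. C6-C10 rises to a double bond. C10-C8 drops to a single bond. In the product C7 is tetrahedral and the ring holds a ketone at C4.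

Now I follow the forecaster. The forecaster reasoned that the ring would lose its stabilization once C7 turned tetrahedral. The product should lie above the ether, and the step should be uphill. The forecaster argued that the transition state would already carry much of that loss. The forecaster reasoned that a boat arrangement of the six atoms would bring eclipsing and cost extra over a chair. The forecaster judged that the carbonate group would do little to help. From these costs the forecaster inferred a figure for the barrier.

Next came the geometry. The forecaster pictured O9-C6 as stretched and C7-C8 as still long. It reasoned that the oxygen end would be somewhat dissociative. The forecaster concluded that a breaking bond so advanced, a forming bond still unmade and an uphill profile would make the transition state central.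

I turn to the calculation, and I take the forming bond. The optimised saddle point has a C7-C8 distance of 2.28 Å at the transition state. The forecast of 2.25 Å for C7-C8 was 0.03 Å too short, which counts as a hit. For scale, the path ends with a C7-C8 distance of 1.58 Å at the product end of the path.

Now the breaking bond. The path opens with an O9-C6 distance of 1.42 Å at the reactant end of the path, and the saddle point has an O9-C6 distance of 2.25 Å at the transition state. The forecast of 1.95 Å for O9-C6 was 0.30 Å too short.

Distances alone leave me short, so I ask how far each bond has come. Charges are IAO charges and bond orders are Wiberg bond orders in the IAO basis, at B3LYP-D3(BJ)/def2-SVP. The saddle point carries a C7-C8 bond order of 0.33 at the transition state and an O9-C6 bond order of 0.23. Beside them stand a C4-O9 bond order of 1.48, a C6-C10 bond order of 1.54 and a C10-C8 bond order of 1.43. C7-C8 has made 36% of its change in bond order, and O9-C6 has made 76% of its change in bond order. The two forming and breaking bonds have made 56% of their change in bond order on average. The blind forecast that the transition state would be central holds: this is a central transition state.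

I want the sequence next. Along the path O9-C6 changes before C7-C8. The path has a single stage.

I look at the oxygen. The path opens with O9 with a charge of -0.34 e at the reactant end of the path, and the saddle point has O9 with a charge of -0.46 e at the transition state. Its former partner gets the same treatment: the path opens with C6 with a charge of -0.04 e at the reactant end of the path, and the saddle point has C6 with a charge of -0.15 e at the transition state.

Now the energy. Unless something else is named, an energy here is an electronic energy at ωB97M-V/def2-TZVP on geometries from B3LYP-D3(BJ)/def2-SVP in the gas phase, and a barrier is counted from the minimum at the reactant end of the path. The path computed for this step runs through the boat saddle point, though the chair is lower in energy. The two ends of the path differ by an 8.9 kcal/mol reaction energy in electronic energy between the minima at the two ends of the path at ωB97M-V/def2-TZVP//B3LYP-D3(BJ)/def2-SVP in the gas phase.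

I try a continuum around the molecule. Going from the gas phase to the SMD (solvation model based on density) continuum model of toluene at B3LYP-D3(BJ)/def2-SVP, in electronic energy, moves the barrier, counted from the reactant at its lowest located minimum, by 0.4 kcal/mol, which counts as about the same. Going from the gas phase to the SMD (solvation model based on density) continuum model of acetonitrile at B3LYP-D3(BJ)/def2-SVP, in electronic energy, moves the barrier, counted from the reactant at its lowest located minimum, by 0.5 kcal/mol, which counts as about the same.

Last comes the height of the climb. With the saddle point and the minima on both sides kept as optimised at B3LYP-D3(BJ)/def2-SVP, the barrier in electronic energy above the minimum at the reactant end of the path in the gas phase comes to 33.9 kcal/mol at B3LYP-D3(BJ)/def2-SVP, 32.8 kcal/mol at B3LYP-D3(BJ)/6-31G(d), 42.9 kcal/mol at M06-2X/def2-TZVP, 36.8 kcal/mol at PBE0-D3(BJ)/def2-TZVP and 41.9 kcal/mol at ωB97M-V/def2-TZVP. The blind forecast of 37.0 kcal/mol for the barrier in electronic energy above the minimum at the reactant end of the path at ωB97M-V/def2-TZVP//B3LYP-D3(BJ)/def2-SVP in the gas phase was 4.9 kcal/mol too low.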